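What happens to the bonds in this step, and how high is its barrier: `C[C:7](Br)=[CH2:6].FC(F)(F)[C:1](=[O:8])[O:3][OH:10]>>C[C@@:7]1(Br)[CH2:6][O:10]1.FC(F)(F)[C:1]([OH:8])=[O:3]`?

Start with the groups drawn on the reacting atoms. In the alkene, C7 bears a methyl group and a bromine atom, and C6 is a methylene end with its two hydrogens. The two carbons are joined by the double bond. In the peracid, C1 bears the trifluoromethyl group, is double-bonded to O8 and is singly bonded to O3. O3 is joined to O10, and O10 carries H10, the only hydrogen of that molecule.

The step drawn here, read from left to right, is an epoxidation of an alkene by a peracid (the Prilezhaev reaction).

Now read the changes from the labels, one molecule at a time. O10 is the atom that changes partners: on the left it is bonded to O3 and H10, and on the right it is bonded to C6 and C7. The O10-O3 bond breaks, and the O10-H10 bond breaks as well. C6-O10 forms as a new bond, and C7-O10 forms as another. The double bond C6-C7 drops to a single bond.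

In the other molecule, three bonds around C1 and O8 are involved. H10-O8 forms as a new bond, C1-O8 drops to a single bond, and O3-C1 rises to a double bond.

What is new on the right is a three-membered ring of C6, C7 and O10, in which C7 keeps its methyl group and bromine atom and C6 keeps its two hydrogens. Beside it stands trifluoroacetic acid, whose C1 now bears O3 as the carbonyl oxygen and O8 as the hydroxyl oxygen carrying H10.

Both barriers count from the separated molecules, at B3LYP-D3(BJ)/def2-SVP, with geometries and harmonic frequencies of that level, as ideal gases at 298.15 K and 1 atm each; in this class two molecules meet at the saddle point.

Added here are the changes in zero-point energy and thermal enthalpy and the entropy term, which is minus the temperature times the change in entropy.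

A correction of +10.6 kcal/mol leads from 9.2 kcal/mol in electronic energy to 19.8 kcal/mol in free energy.

By itself the entropy term is +10.6 kcal/mol: two molecules that moved freely are one unit at the saddle point, and that motion is now vibration.

Four in five of 177 counted reactions of the class show a correction from +10.2 kcal/mol to +11.8 kcal/mol, median +10.8 kcal/mol; here it lies inside that range.

Among these reactions a correction of +10.8 kcal/mol brought the electronic barrier to the one in free energy, within a margin of 1.0 kcal/mol, in at least four cases in five.

For this reaction the sum is 20.0 kcal/mol, the computed barrier 19.8 kcal/mol: a gap of 0.2 kcal/mol, inside the margin.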